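Bonds to make and break in `C1CC1C[CH2:3][N+:6]#[C-:1]>>C1CC1C[CH2:3][C:1]#[N:6]`: C3-C1 forms, C3-N6 breaks. As drawn, from left to right, this step is a rearrangement of an isocyanide to a nitrile. On the left stands a cyclopropane ring with a two-carbon chain on one ring carbon. C3 is the methylene at the end of that chain, bonded to the methylene next to the ring and to N6. N6 carries a formal plus charge and is triple-bonded to C1. C1 is the terminal atom of the isocyanide group, carries a formal minus charge and has N6 as its one neighbour. On the right stands the nitrile, a cyclopropane ring with a three-carbon chain that ends in C1. Here C1 has two neighbours, C3 and N6, and is triple-bonded to N6. N6 is now the terminal atom, with C1 as its one neighbour. The nitrile is drawn with no formal charges. A reaction energy is the difference between the reactant and the product, each at its lowest located minimum; only the level of the energy changes: the geometries are those of B3LYP-D3(BJ)/def2-SVP; the comparison is of electronic energies in the gas phase. At B3LYP-D3(BJ)/def2-SVP this step's reaction energy is -20.0 kcal/mol; at ωB97M-V/def2-TZVP it is -20.6 kcal/mol; that is a shift of -0.6 kcal/mol. Among the 192 steps counted for this class, the same change of level shifts the reaction energy by -0.5 kcal/mol in the median, by -0.6 kcal/mol to -0.3 kcal/mol in eight of ten; among those counted, this step lies at the lower end of that span. With a further step of this class in hand, take 0.5 kcal/mol off its reaction energy at B3LYP-D3(BJ)/def2-SVP to estimate the one at ωB97M-V/def2-TZVP, allowing 0.2 kcal/mol, that span's farthest reach from its median; such a margin covers the move from one level to the other and says nothing of the error left at the second. For this step the rule yields -20.0 kcal/mol less 0.5 kcal/mol, that is -20.5 kcal/mol, where ωB97M-V/def2-TZVP gives -20.6 kcal/mol, 0.1 kcal/mol away, inside the margin.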